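`Fc1ccc([C:2]#[N+:4][O-:8])cc1.CS[C:6]#[CH:1]>>CS[c:6]1[c:2](-c2ccc(F)cc2)[n:4][o:8][cH:1]1`

`Fc1ccc([C:2]#[N+:4][O-:8])cc1.C[C:6]#[CH:1]>>C[c:6]1[c:2](-c2ccc(F)cc2)[n:4][o:8][cH:1]1`

As drawn, from left to right, either reaction is a 1,3-dipolar cycloaddition of a nitrile oxide to an alkyne.

The single change between the two structures is the group on C6 of the alkyne: the methylthio member carries a methylthio group there, bonded through sulfur, and the methyl member carries a methyl group. Everything else in the drawings is shared. The nitrile oxide has a carbon, C2, that bears a para-fluorophenyl ring and is triply bonded to N4; N4 bears a formal positive charge and is bonded to O8, which bears a formal negative charge. The alkyne is terminal: C6 is triply bonded to C1, and C1 carries one hydrogen. In both members two bonds form, C2-C6 and O8-C1, and no bond is drawn as breaking. The triple bonds C2-N4 and C6-C1 of the reactants become ring bonds of the product. The varied group stands directly on a reacting atom, C6, one end of the new bond C2-C6. Each product is an isoxazole, a five-membered ring of C2, N4, O8, C1 and C6. The para-fluorophenyl ring stands on C2, the varied group on the neighbouring C6, and the hydrogen on C1, next to O8.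

No lower barrier is named where the two lie within 1.0 kcal/mol; every barrier below is computed at B3LYP-D3(BJ)/def2-SVP in the gas phase; either member's barrier starts from the separated molecules; the geometries come from B3LYP-D3(BJ)/def2-SVP for both kinds of energy, the harmonic frequencies from the same level; the free energies are for 298.15 K, each molecule taken as an ideal gas at 1 atm; the free energy, unlike the electronic energy, counts that two separate molecules give up free motion to reach one saddle point.

The methylthio member comes to a barrier of 9.5 kcal/mol in electronic energy, the methyl member to one of 13.0 kcal/mol; between the two lies a gap of 3.5 kcal/mol, the methylthio member being the lower.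

In free energy, the methylthio member has a barrier of 21.7 kcal/mol and the methyl member one of 23.9 kcal/mol; the methylthio member's is the lower by 2.2 kcal/mol.

Going from electronic energy to free energy, the barrier of the methylthio member moves by +12.2 kcal/mol, that of the methyl member by +10.9 kcal/mol; the gap between the two, counted as the methyl member's barrier less the methylthio member's, changes from +3.5 kcal/mol to +2.2 kcal/mol, by 1.3 kcal/mol.

Across 101 counted pairs of 82 reactions in this class, barriers move by 12.2 kcal/mol in the median, gaps by 0.7 kcal/mol, each taken without its sign; in eight of ten pairs the gap moves by 1.2 kcal/mol at most; 51 of the pairs have a gap that is called in electronic energy: in free energy the order is kept in 39 of these, turned round in none and too close to call in 12; the count holds this pair too.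

For a further pair of this class, the gap in electronic energy carries over to free energy as it is, within 1.2 kcal/mol in eight cases of ten; the barriers themselves move at least twice as far: 12.2 kcal/mol in the median against 0.7 kcal/mol; these numbers are on the change of the kind of energy alone, not on how true the harmonic treatment is.

Worked on this pair: a move of 1.3 kcal/mol, beyond the 1.2 kcal/mol that eight of ten keep; and the order stands: the lower barrier is the methylthio member's in electronic energy and in free energy.

How often such an estimate holds was counted on some computed cases of the class; for further cases it may hold less often.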